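`COC/[N:6]=[C:1](\C)[N:5](C)[C:2](C)=O`

C2-N6 has to form and C2-N5 has to break in `COC/[N:6]=[C:1](\C)[N:5](C)[C:2](C)=O>>COC[N:6](/[C:1](C)=[N:5]/C)[C:2](C)=O`. As drawn, from left to right, this step is a 1,3-shift of an acyl group between the two nitrogens of an amidine. The reactant is an amidine with C1 at its centre, and C1 carries a methyl group and is joined to both nitrogens. N6 is doubly bonded to C1 and carries a methoxymethyl group through its methylene carbon. N5 is singly bonded to C1 and carries a methyl group and an acetyl group, whose carbonyl carbon is C2. C2 bears its oxygen and a methyl group, and in the reactant it has no bond to N6. In the product, N6 holds three single bonds: one to C1, one to the methylene carbon and one to C2. N5 there holds a methyl group and its double bond to C1. In the same step, N5-C1 rises to a double bond and C1-N6 drops to a single bond. Barriers are told in electronic energy, at B3LYP-D3(BJ)/def2-SVP; no structure was relaxed in a solvent model: each such model acts on the gas-phase geometries as they are; each barrier stands above the reactant at its lowest located minimum. In the gas phase this step's barrier is 26.9 kcal/mol; in a conductor-like polarizable continuum model of toluene it is 26.1 kcal/mol; that makes a shift of -0.8 kcal/mol. Looking at all 86 counted steps of this class, eight of ten shifts lie from -2.0 kcal/mol to -0.4 kcal/mol, around a median of -1.1 kcal/mol; this step, itself counted, lies within that span. Where a further step of this class comes in, take 1.1 kcal/mol off the value in the gas phase, and the result estimates that step's barrier in the conductor-like model of toluene; the margin that goes with the estimate is 0.9 kcal/mol (so far does the span reach from its median); what the margin covers is the shift's spread among the counted steps, not a model's error; more than half of the median shift is margin here (0.9 kcal/mol of 1.1 kcal/mol): the direction carries to a further step, the size much less so. This step's barrier by the rule is 26.9 kcal/mol less 1.1 kcal/mol, which is 25.8 kcal/mol; the barrier computed in the conductor-like model of toluene is 26.1 kcal/mol; the two lie 0.3 kcal/mol apart, inside the margin; had nothing been taken off, 0.8 kcal/mol would lie between the two.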